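`N#CC[N:8]=[N+:3]=[N-:2].Br[C:5]#[CH:7]`

Which bonds have to be made to join N8, N2, C5 and C7 in `N#CC[N:8]=[N+:3]=[N-:2].Br[C:5]#[CH:7]>>N#CC[n:8]1[n:3][n:2][c:5](Br)[cH:7]1`?

As drawn, from left to right, this step is a 1,3-dipolar cycloaddition of an azide to an alkyne.

What are the two molecules? One is an azide, the chain N8, N3, N2, with a formal positive charge on N3 and a formal negative charge on N2; N8 bears a methylene group that carries a cyano group. The other is an alkyne, with C5 and C7 joined by a triple bond; C5 bears bromine and C7 bears hydrogen.

Which bonds change? N8-C7 forms, and N2-C5 forms. The drawing breaks no bond outright: C7-C5 gives up its triple bond and N8-N3 its double bond.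

What is new in the product? A five-membered ring of N8, N3, N2, C5 and C7, with the methylene group on a ring nitrogen and bromine on a ring carbon.

In this class two molecules meet at the saddle point; its barriers here are measured from the separated molecules, at B3LYP-D3(BJ)/def2-SVP, gas phase, on that level's own geometries and harmonic frequencies. Vibrations keep half a quantum each even at absolute zero: the zero-point energy; its change on the way to the saddle point goes into the barrier. In electronic energy the barrier is 14.9 kcal/mol, with zero-point energy 15.5 kcal/mol: this step's correction comes to +0.6 kcal/mol. 177 steps of the class are counted: their median correction is +0.7 kcal/mol, and four of five run from +0.5 kcal/mol to +0.9 kcal/mol; this step's correction lies inside that range. Adding 0.7 kcal/mol to the electronic barrier of each of these steps gave the one with zero-point energy to within 0.2 kcal/mol in at least four cases in five: the margin to keep. On this step the rule predicts 15.6 kcal/mol, the calculation finds 15.5 kcal/mol, 0.1 kcal/mol away, inside the margin.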